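The anion `C1CC1[CH2:6][C:5](=[O:3])[N-:9][Cl:2]` has two things on N9: a formal negative charge and the chlorine Cl2. Next to N9 stands the carbonyl carbon C5, double-bonded to O3 and single-bonded to the methylene carbon C6, and C6 in turn carries the cyclopropyl group.

What has to happen to reach the products? The whole step as drawn is `C1CC1[CH2:6][C:5](=[O:3])[N-:9][Cl:2]>>C1CC1[CH2:6][N:9]=[C:5]=[O:3].[Cl-:2]`. As drawn, from left to right, this step is a Hofmann rearrangement of an N-haloamide anion to an isocyanate and a halide ion. C6-N9 forms, and two bonds break, C6-C5 and N9-Cl2. C5-N9 rises to a double bond. C6 ends on N9, and Cl2 leaves as a chloride ion.

How high is the saddle point of this step, and which number is meant by "the barrier"? Each number needs its kind of energy, its zero, its level and its medium, so one convention has to come first. The setting, unless another is named: electronic energy, ωB97M-V/def2-TZVP//B3LYP-D3(BJ)/ma-def2-SVP (with p functions on hydrogen), a conductor-like polarizable continuum model of water; a barrier is measured from the reactant at its lowest located minimum; the geometries were optimised in that medium too. Under this convention the saddle point stands at a 20.3 kcal/mol barrier above the reactant at its lowest located minimum, in electronic energy at ωB97M-V/def2-TZVP//B3LYP-D3(BJ)/ma-def2-SVP (with p functions on hydrogen) in a conductor-like polarizable continuum model of water.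

What becomes of that number once the nuclei have their say? With zero-point energy the step has an 18.6 kcal/mol barrier above the reactant at its lowest located minimum, in electronic energy with zero-point energy at ωB97M-V/def2-TZVP//B3LYP-D3(BJ)/ma-def2-SVP (with p functions on hydrogen) in a conductor-like polarizable continuum model of water. Enthalpy brings an 18.8 kcal/mol barrier above the reactant at its lowest located minimum, in enthalpy at ωB97M-V/def2-TZVP//B3LYP-D3(BJ)/ma-def2-SVP (with p functions on hydrogen) in a conductor-like polarizable continuum model of water.

And the free energy? The free energy of activation is the difference in free energy between the transition state and the reactant, the quantity from which a rate constant is reckoned. The calculation places it at an 18.2 kcal/mol barrier above the reactant at its lowest located minimum, in free energy (harmonic, 1 atm) at ωB97M-V/def2-TZVP//B3LYP-D3(BJ)/ma-def2-SVP (with p functions on hydrogen) in a conductor-like polarizable continuum model of water. The low-mode treatment yields an 18.1 kcal/mol barrier above the reactant at its lowest located minimum, in free energy (low modes after Grimme, 1 atm) at ωB97M-V/def2-TZVP//B3LYP-D3(BJ)/ma-def2-SVP (with p functions on hydrogen) in a conductor-like polarizable continuum model of water.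

Which standard state is meant? The harmonic free energy at the other standard state is an 18.2 kcal/mol barrier above the reactant at its lowest located minimum, in free energy (harmonic, 1 M) at ωB97M-V/def2-TZVP//B3LYP-D3(BJ)/ma-def2-SVP (with p functions on hydrogen) in a conductor-like polarizable continuum model of water. The low-mode free energy at that standard state is an 18.1 kcal/mol barrier above the reactant at its lowest located minimum, in free energy (low modes after Grimme, 1 M) at ωB97M-V/def2-TZVP//B3LYP-D3(BJ)/ma-def2-SVP (with p functions on hydrogen) in a conductor-like polarizable continuum model of water.

What happens when the structures stay as they are and only the method for the electronic energy is exchanged? On the geometries optimised at B3LYP-D3(BJ)/ma-def2-SVP (with p functions on hydrogen), the saddle point's and those of the minima on both sides, the barrier in electronic energy above the reactant at its lowest located minimum in a conductor-like polarizable continuum model of water comes to 13.2 kcal/mol at B3LYP-D3(BJ)/ma-def2-SVP (with p functions on hydrogen), 20.4 kcal/mol at M06-2X/def2-TZVP, 18.5 kcal/mol at PBE0-D3(BJ)/def2-TZVP, 19.4 kcal/mol at ωB97X-D/def2-TZVP and 20.3 kcal/mol at ωB97M-V/def2-TZVP.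

Where does the step lead? The step ends with a reaction energy between the minima at the two ends of the path, in electronic energy at ωB97M-V/def2-TZVP//B3LYP-D3(BJ)/ma-def2-SVP (with p functions on hydrogen) in a conductor-like polarizable continuum model of water that comes to -38.8 kcal/mol. The path also shows a reaction energy between the minima at the two ends of the path, in electronic energy at B3LYP-D3(BJ)/ma-def2-SVP (with p functions on hydrogen) in a conductor-like polarizable continuum model of water that comes to -45.7 kcal/mol.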